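The formyl member: `C[C:5]1(C)[C:7](=O)[O:8][C@@H:9]1C=O>>C[C:5](C)=[CH:9]C=O.O=[C:7]=[O:8]`. The 4-pyridyl member: `C[C:5]1(C)[C:7](=O)[O:8][C@@H:9]1c1ccncc1>>C[C:5](C)=[CH:9]c1ccncc1.O=[C:7]=[O:8]`. The two reactions shown share their class: either one, taken from left to right as drawn, is a loss of carbon dioxide from a beta-lactone ([2+2] cycloreversion to an alkene).

Common to both: the left-hand side is one molecule, a four-membered lactone ring with two methyl groups on one ring carbon, and the right-hand side is two molecules, an alkene and carbon dioxide. Ring atoms for later: the ring runs C5, C7, O8, C9, with C9 bonded back to C5. C5 carries the methyl groups and C7 is the carbonyl carbon. Two bonds break in each member: C5-C7 and C9-O8. C5-C9 rises to a double bond, and O8-C7 rises to a double bond. On the right, C5 and C9 belong to the alkene, C7 and O8 to carbon dioxide.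

The one changed group stands on C9. In the formyl member it is a formyl group, bonded through its carbon. In the 4-pyridyl member it is a pyridine ring, bonded through the ring carbon opposite the nitrogen. On the left-hand side the group sits directly on C9, an atom whose bond to O8 breaks. On the right-hand side it sits directly on C9 as well, now a carbon of the C5-C9 double bond. The formyl oxygen and the pyridine nitrogen stand further off.

Only the kind of energy changes; level and medium stay B3LYP-D3(BJ)/def2-SVP and the gas phase; both reaction energies are defined alike: the difference between the separate, relaxed molecules of the two sides, with the left-hand side subtracted; structures are not part of the comparison: reactants and products are those of B3LYP-D3(BJ)/def2-SVP, and so are the harmonic frequencies; lower means further towards the negative; at 1.0 kcal/mol or less apart, two reaction energies are too close to call; the conditions behind a free energy are an ideal gas at 1 atm for each molecule, and 298.15 K; where one molecule becomes two, vibration is traded for the free motion of a further molecule, and the entropy so gained puts the reaction energy in free energy below the electronic one. For the reaction energy in electronic energy the calculation returns -17.2 kcal/mol for the formyl member and -10.9 kcal/mol for the 4-pyridyl member, so that the formyl member lies 6.3 kcal/mol lower. Taken in free energy, the reaction energy is -30.7 kcal/mol in the formyl member's case and -24.7 kcal/mol in the 4-pyridyl member's; the two differ by 6.0 kcal/mol, with the formyl member the lower. Run the 4-pyridyl member's reaction forwards and the formyl member's backwards, on paper: the energy of that exchange is the 4-pyridyl member's reaction energy less the formyl member's. Between electronic energy and free energy the shifts in reaction energy are -13.5 kcal/mol for the formyl member, -13.8 kcal/mol for the 4-pyridyl member; the difference between the two changes by 0.3 kcal/mol, from +6.3 kcal/mol to +6.0 kcal/mol. For this class the count runs over 196 pairs, which draw on 106 reactions: signs aside, the median is 13.7 kcal/mol for a reaction energy's shift and 0.4 kcal/mol for a difference's change, and 0.7 kcal/mol bounds the change in eight pairs out of ten; for the 140 pairs that can be ranked in electronic energy, the ranking in free energy is the same in 133, reversed in none and too close to call in 7; this pair was itself counted. If a further pair from the class is to be judged, the difference in electronic energy is kept as the estimate in free energy, with 0.7 kcal/mol either way covering eight cases out of ten; in 133 of the 140 ranked pairs the lower member stays the same; single reaction energies are shifted at least twice as much, 13.7 kcal/mol against 0.4 kcal/mol in the median; agreement between the two settings is counted; the accuracy of the harmonic treatment is a separate matter. Carried over unchanged, this pair's difference would be off by 0.3 kcal/mol, within the 0.7 kcal/mol allowed; the formyl member stays the lower member, in electronic energy and in free energy.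

How often such an estimate holds was counted on some computed cases of the class; for further cases it may hold less often.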